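In the alkene `NC(=O)[CH:5]=[CH2:3]`, C5 bears one hydrogen and an amide group, attached through the carbonyl carbon of that group, and C3 is a methylene end with two hydrogens. C3 and C5 are joined by the double bond. In the peracid `C1CC1[C:6](=[O:4])[O:1][OH:8]`, a cyclopropyl group sits on C6; C6 also holds O4 by a double bond and O1 by a single bond. O1 is tied to O8, and O8 bears H8. The reaction as drawn is `NC(=O)[CH:5]=[CH2:3].C1CC1[C:6](=[O:4])[O:1][OH:8]>>NC(=O)[C@@H:5]1[CH2:3][O:8]1.C1CC1[C:6]([OH:4])=[O:1]`. As drawn, from left to right, this step is an epoxidation of an alkene by a peracid (the Prilezhaev reaction).

The drawing names the bonds at stake. O8 leaves the peracid for the alkene: C3-O8 forms and C5-O8 forms, so C3, C5 and O8 close a ring in `NC(=O)[C@@H:5]1[CH2:3][O:8]1`. C3-C5 drops to a single bond. O8-O1 breaks. O8-H8 breaks and H8-O4 forms, which places H8 on O4 in `[O:1]=[C:6]([OH:4])C1CC1`. O1-C6 rises to a double bond and C6-O4 drops to a single bond, so O1 is the carbonyl oxygen of the acid and O4 its hydroxyl oxygen.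

Two conventions apply from here on. The setting, unless another is named: electronic energy, B3LYP-D3(BJ)/def2-SVP, the gas phase, with a barrier measured from the complex of the two partners. By bond order is meant the Wiberg bond order in the IAO basis.

O8 is the atom to read on the path, with its distances to C3, C5 and O1, and so is H8, with its distances to O8 and O4. Once 1% of the stretch of the path in which the bonds change lies behind, the electronic energy at B3LYP-D3(BJ)/def2-SVP in the gas phase has come to 11.3 kcal/mol above the complex of the two partners; C3-O8 measures 2.37 Å (bond order 0.06), C5-O8 measures 2.55 Å (0.04), H8-O4 measures 1.70 Å (0.11), O8-H8 measures 1.00 Å (0.73), O8-O1 measures 1.46 Å (0.92).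

Where does the transition state lie? The transition state is reached at 44% of the stretch of the path in which the bonds change. And what do C3-O8, C5-O8 and O8-O1 look like there? Once 44% of the stretch of the path in which the bonds change lies behind, the electronic energy at B3LYP-D3(BJ)/def2-SVP in the gas phase has come to 23.0 kcal/mol above the complex of the two partners; C3-O8 measures 1.93 Å (bond order 0.39), C5-O8 measures 2.18 Å (0.27), H8-O4 measures 1.56 Å (0.19), O8-H8 measures 1.03 Å (0.67), O8-O1 measures 1.85 Å (0.50). How high is the climb to that point? The calculation finds a barrier that comes to 23.0 kcal/mol in electronic energy above the complex of the two partners at B3LYP-D3(BJ)/def2-SVP in the gas phase. Beside it stands a barrier that comes to 32.2 kcal/mol in electronic energy above the complex of the two partners at ωB97M-V/def2-TZVP//B3LYP-D3(BJ)/def2-SVP in the gas phase.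

How far have the bond changes come at that point? Judged by how far the bond changes have come at the transition state, 30% on average (under 40% early, over 60% late), the transition state is early; the per cent of the stretch says where it lies on the way, which is another measure. Which of the bonds at O8 has come further there? At the transition state, O8-O1 is further along than O8-H8, and at the transition state, C3-O8 is further along than O8-H8. At the transition state, H8-O4 and O8-H8 are about equally far along.

The path runs in one stage. Do the bonds change together or one after the other? Along the path O8-H8 lags behind O8-O1, and along the path O8-H8 lags behind C3-O8. Along the path H8-O4 and O8-H8 change together. At what point of the stretch does each bond reach the midpoint of its change? O8-O1 reaches half of its change at 45% of the stretch of the path in which the bonds change, C3-O8 reaches half of its change at 50% of that stretch, and C5-O8 reaches half of its change at 66% of that stretch. For the bonds at H8, H8-O4 reaches half of its change at 77% of that stretch, and O8-H8 reaches half of its change at 78% of that stretch.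

O4 and H8 are the atoms to read next. Once 97% of the stretch of the path in which the bonds change lies behind, the electronic energy at B3LYP-D3(BJ)/def2-SVP in the gas phase has come to 17.9 kcal/mol below the complex of the two partners; C3-O8 measures 1.47 Å (bond order 0.92), C5-O8 measures 1.77 Å (0.77), H8-O4 measures 1.00 Å (0.70), O8-H8 measures 1.58 Å (0.16), O8-O1 measures 2.27 Å (0.04). At 97% of that stretch the path is not yet at its end: the energy there lies 36.6 kcal/mol above the minimum at the product end of the path. Over the step the calculation gives a -54.5 kcal/mol reaction energy in electronic energy between the minima at the two ends of the path at B3LYP-D3(BJ)/def2-SVP in the gas phase.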